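At the reactant end of the path stand two molecules, each still with its own bonds as drawn here: `[CH:8]#[N+:7][CH2-:9].CNC(=O)[CH:3]=[CH2:5]>>CNC(=O)[C@H:3]1[CH2:9][N:7]=[CH:8][CH2:5]1`.

As drawn, from left to right, this step is a 1,3-dipolar cycloaddition of a nitrile ylide to an alkene.

Read the left-hand partner atom by atom. It is a chain of three heavy atoms. C8 carries one hydrogen and a triple bond to N7. N7 carries the formal plus charge and a single bond to C9. C9 is a methylene end with the formal minus charge.

The right-hand partner is a small amide. C3 carries the carbonyl group and one hydrogen, and it has a double bond to C5, which is a methylene end. The amide nitrogen carries one methyl group and one hydrogen.

Now the other side of the drawing. C8-C5 forms and C9-C3 forms, so two new bonds join the partners. The drawn product has a five-membered ring holding one nitrogen and four carbons. Going round it, one meets C3, C9, N7, C8 and C5, then C3 again. C5-C3 drops to a single bond, and the product drawing has a double bond between N7 and C8. C3 is now a ring carbon with the amide group on it.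

The drawing gives the connections, and the energy along the way takes a calculation. For what comes next, unless the sentence names something else, read every energy as electronic energy at B3LYP-D3(BJ)/def2-SVP in the gas phase and every barrier as measured from the complex of the two partners. Bond orders are Wiberg bond orders in the IAO basis and charges are IAO charges.

Reading this as someone who makes molecules, I keep my eye on two pairs of atoms: C8 with C5, and C9 with C3. The point at 25% of the stretch of the path in which the bonds change has an electronic energy at B3LYP-D3(BJ)/def2-SVP in the gas phase of 4.2 kcal/mol above the complex of the two partners, with 2.43 Å for C8-C5 (bond order 0.19), 2.76 Å for C9-C3 (0.11).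

Where does the transition state lie? The transition state lies at 34% of the stretch of the path in which the bonds change.

How high is the climb to it? The calculation gives a 4.8 kcal/mol barrier at B3LYP-D3(BJ)/def2-SVP in the gas phase, in electronic energy, above the complex of the two partners, set beside a 5.7 kcal/mol barrier at ωB97M-V/def2-TZVP//B3LYP-D3(BJ)/def2-SVP in the gas phase, in electronic energy, above the complex of the two partners.

How far have the two forming bonds come at the transition state? The two forming bonds have made 23% of their change in bond order at the transition state, on average: by that measure (under 40% early, over 60% late) it is early; where it lies on the way, in per cent of the stretch, is another measure.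

The path runs in one stage.

The same two pairs of atoms, C8 with C5 and C9 with C3, are worth reading at the other end of the stretch. The point at 100% of the stretch of the path in which the bonds change has an electronic energy at B3LYP-D3(BJ)/def2-SVP in the gas phase of 55.0 kcal/mol below the complex of the two partners, with 1.52 Å for C8-C5 (bond order 1.00), 1.79 Å for C9-C3 (0.87).

From the point at 100% of that stretch the energy has 9.7 kcal/mol yet to fall to the minimum at the product end of the path. In the calculation, the step has a -64.7 kcal/mol reaction energy at B3LYP-D3(BJ)/def2-SVP in the gas phase, in electronic energy, between the minima at the two ends of the path. For steps of this kind the more reliable ωB97M-V/def2-TZVP puts the reaction energy about 8 kcal/mol lower than B3LYP-D3(BJ)/def2-SVP does, which would make it about -73 kcal/mol for this step.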